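Two new bonds have to be made in `C[C:2](C#N)=[N+:9]=[N-:5].CC[CH:6]=[S:7]>>CC[C@@H:6]1[N:5]=[N:9][C@:2](C)(C#N)[S:7]1`: C2-S7 and N5-C6. Of the bonds already present, none is drawn as breaking. C2-N9 drops to a single bond, and S7-C6 drops to a single bond. N9-N5 is drawn double on both sides. As drawn, from left to right, this step is a 1,3-dipolar cycloaddition of a diazo compound to a thiocarbonyl group.

On the left, C2 carries a methyl group and a cyano group and is double-bonded to N9, which is double-bonded to the terminal N5; N9 bears the positive formal charge and N5 the negative one. In the other partner, `CC[CH:6]=[S:7]`, C6 carries an ethyl group and one hydrogen and is double-bonded to S7. The drawn product, `CC[C@@H:6]1[N:5]=[N:9][C@:2](C)(C#N)[S:7]1`, has a ring of five atoms and no formal charges. The chain of C2, N9 and N5 supplies three of the ring atoms, and S7 and C6 supply the other two, so S7 ends up joined to both C2 and C6. C2 now has four neighbours: the methyl carbon, the cyano carbon, N9 and S7. C6 has the ethyl carbon, its hydrogen, S7 and N5. The cyano and ethyl groups are drawn alike on both sides.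

The structures leave the course of the path open, and the energies and bond orders along it have to come from the calculation. For all that follows, unless the sentence names something else, read every energy as electronic energy at B3LYP-D3(BJ)/def2-SVP in the gas phase and every barrier as measured from the complex of the two partners. Throughout, by bond order is meant the Wiberg bond order in the IAO basis.

Take the pairs C2 and S7, and N5 and C6: in the calculation, the point at 2% of the stretch of the path in which the bonds change has an electronic energy at B3LYP-D3(BJ)/def2-SVP in the gas phase of 3.4 kcal/mol above the complex of the two partners, with 2.87 Å for C2-S7 (bond order 0.06), 2.69 Å for N5-C6 (0.06).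

Where does the transition state lie? The transition state lies at 44% of the stretch of the path in which the bonds change.

How high does it stand? For this saddle point the calculation gives a barrier of 9.2 kcal/mol in electronic energy above the complex of the two partners at B3LYP-D3(BJ)/def2-SVP in the gas phase, and next to it stands a barrier of 10.9 kcal/mol in electronic energy above the complex of the two partners at ωB97M-V/def2-TZVP//B3LYP-D3(BJ)/def2-SVP in the gas phase.

Has either new bond come further at that saddle point? N5-C6 and C2-S7 are about equally far along at the transition state.

And do the two bonds change together or one after the other along the path? Along the path N5-C6 and C2-S7 change together.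

At what place on the stretch has each made half of its change? N5-C6 has made half of its change by 56% of the stretch of the path in which the bonds change, and C2-S7 has made half of its change by 57% of that stretch.

Now return to C2-S7 and N5-C6: the point at 99% of the stretch of the path in which the bonds change has an electronic energy at B3LYP-D3(BJ)/def2-SVP in the gas phase of 17.9 kcal/mol below the complex of the two partners, with 2.00 Å for C2-S7 (bond order 0.87), 1.51 Å for N5-C6 (0.97).

The path goes on beyond the point at 99% of that stretch: the energy there is still 3.8 kcal/mol above the minimum at the product end of the path. For the whole step the computed path has a reaction energy that comes to -21.7 kcal/mol in electronic energy between the minima at the two ends of the path at B3LYP-D3(BJ)/def2-SVP in the gas phase. For steps of this kind the more reliable ωB97M-V/def2-TZVP puts the reaction energy about 8 kcal/mol lower than B3LYP-D3(BJ)/def2-SVP does, which would make it about -30 kcal/mol for this step.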